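In both reactions the diene `[CH2:5]=[CH:4]/[CH:3]=[CH:1]/C` meets an aldehyde, and the methyl group of the diene sits on C1, a diene terminus that gains a bond. The dimethylcarbamoyl member is drawn as `C/[CH:1]=[CH:3]/[CH:4]=[CH2:5].CN(C)C(=O)C[CH:6]=[O:7]>>CN(C)C(=O)C[C@@H:6]1[C@H:1](C)[CH:3]=[CH:4][CH2:5][O:7]1`. C1 bonds to the aldehyde carbon C6 and the methylene end C5 bonds to the aldehyde oxygen O7, so C1-C6 and C5-O7 form and a six-membered ring closes. C3-C4 rises to a double bond; C1-C3 drops to a single bond, C4-C5 drops to a single bond and C6-O7 drops to a single bond.

The one change lies in the aldehyde. C6 carries a methylene group, and that methylene carries the varied group: the dimethylcarbamoyl group in `CN(C)C(=O)C[CH:6]=[O:7]`, the 3-furyl group in `[O:7]=[CH:6]Cc1ccoc1`. The varied group stands on no atom that gains or loses a bond, but on an atom next to one; the methylene lies between it and C6.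

From these structures the forecaster reasoned that neither group could conjugate with the carbonyl across the methylene. It reasoned that the barrier would respond mainly to how electron-poor C6 would be. The forecaster expected the amide carbonyl of the dimethylcarbamoyl group to pull density through the methylene out of C6 and to make the aldehyde a better acceptor. The 3-furyl group was expected to offer little activation of C6. Its flat ring might gain a weak contact with the diene, but the forecaster judged that such a contact would count for less than the inductive activation. The forecaster concluded that the dimethylcarbamoyl member would have the lower barrier, and it judged how wide the gap would be.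

Energies are given in electronic energy at ωB97M-V/def2-TZVP//B3LYP-D3(BJ)/def2-SVP in the gas phase and a barrier is counted from the separated molecules, unless something else is named. On the direction of the effect, the blind forecast that the dimethylcarbamoyl member would have the lower barrier holds: the barrier in electronic energy above the separated molecules at ωB97M-V/def2-TZVP//B3LYP-D3(BJ)/def2-SVP in the gas phase for the dimethylcarbamoyl member, 23.5 kcal/mol, is lower than that for the 3-furyl member, 25.4 kcal/mol. The blind forecast of 1.3 kcal/mol for the gap by which the dimethylcarbamoyl member would lie below the other, both barriers taken in electronic energy above the separated molecules at ωB97M-V/def2-TZVP//B3LYP-D3(BJ)/def2-SVP in the gas phase, came out 0.6 kcal/mol too small, which counts as a hit. Across the one change in structure, the barrier in electronic energy above the separated molecules at ωB97M-V/def2-TZVP//B3LYP-D3(BJ)/def2-SVP in the gas phase of the 3-furyl member lies 1.9 kcal/mol above that of the dimethylcarbamoyl member.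

In both members the reacting atoms at the transition state form a ring of six atoms, in the endo arrangement. The questions for each member concern C1-C6, the bond at the aldehyde carbon, and C5-O7, the bond at the aldehyde oxygen. Bond orders are Wiberg bond orders in the IAO basis, at B3LYP-D3(BJ)/def2-SVP. The two members are about the same in the C1-C6 distance, the C5-O7 distance, the mean share of their change in bond order that the two forming bonds have made and the synchronicity, all at the transition state. Along the path, the transition state is central in both members. At the end of the path, the reaction energy in electronic energy between the separate, relaxed molecules of the two sides at ωB97M-V/def2-TZVP//B3LYP-D3(BJ)/def2-SVP in the gas phase for the dimethylcarbamoyl member, -26.8 kcal/mol, and that for the 3-furyl member, -26.4 kcal/mol, are about the same. Turning to the level used for the geometries, the barrier in electronic energy above the separated molecules at B3LYP-D3(BJ)/def2-SVP in the gas phase for the dimethylcarbamoyl member, 16.1 kcal/mol, is lower than that for the 3-furyl member, 19.7 kcal/mol.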